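The quinone `O=C1C=C(Br)C(=O)[CH:5]=[CH:2]1` has two ring double bonds. C2 and C5 are the carbons of the one without a substituent: each bears one hydrogen, and each is bonded to a ring carbonyl carbon. The bromine stands on the other double bond, and the carbonyl group beside C5 joins C5 to the bromine-bearing carbon. In the peroxy acid `FC(F)(F)[C:1](=[O:8])[O:3][OH:6]`, the trifluoromethyl group is attached to the carbonyl carbon C1, which carries O8 as its double-bonded oxygen and O3 as its single-bonded oxygen. O3 is joined to O6, and O6 carries H6. With all labels in place, the step is `O=C1C=C(Br)C(=O)[CH:5]=[CH:2]1.FC(F)(F)[C:1](=[O:8])[O:3][OH:6]>>O=C1C=C(Br)C(=O)[C@@H:5]2[C@H:2]1[O:6]2.FC(F)(F)[C:1]([OH:8])=[O:3]`. Reading across the arrow, O6 leaves the peroxy acid and becomes bonded to both C2 and C5. C2-O6 and C5-O6 form, and C2-C5 drops to a single bond. The product `O=C1C(Br)=CC(=O)[C@@H:2]2[O:6][C@H:5]12` carries a three-membered ring of two carbons and one oxygen, fused to the six-membered ring, which keeps both carbonyl groups and the bromine-bearing double bond. O6 also gives up its hydrogen: O6-H6 breaks and H6-O8 forms. O6-O3 breaks as well, which leaves O3 on C1. O3-C1 rises to a double bond and C1-O8 drops to a single bond, so the other product is the acid `O=C(O)C(F)(F)F`. All eight bond changes belong to this one step. How high is its saddle point?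

Each number in a solvent rests on single points at the gas-phase geometries, in electronic energy at B3LYP-D3(BJ)/def2-SVP, and is set against the gas phase; the barrier is counted from the complex of the two partners; up to 0.5 kcal/mol counts as about the same. The calculation gives a barrier of 23.0 kcal/mol in the gas phase. The conductor-like model lowers the barrier by 1.4 kcal/mol in acetonitrile and lowers it by 0.7 kcal/mol in toluene. O6 is the atom shared by the two new carbon-oxygen bonds. SMD lowers the barrier by 2.0 kcal/mol in acetonitrile and lowers it by 1.0 kcal/mol in toluene. H6 is bonded to O6 on the left of the arrow and to O8 on the right, and both oxygens belong to the same peroxy acid. The two continuum models part most for acetonitrile: SMD gives a barrier 0.6 kcal/mol lower than the conductor-like model. C1 keeps its bond to the trifluoromethyl group on both sides of the arrow. The charges are IAO charges. The named atoms are, as drawn, C2 and C5 of the ring double bond, O3 and O6 of the peroxide link, H6 on O6, and C1 and O8 of the acid's carbonyl group; C2-O6, C5-O6 and H6-O8 form, O6-H6 and O6-O3 break, C2-C5 and C1-O8 drop to single bonds, and O3-C1 rises to a double bond. Signs aside, the named atoms bear about as much charge at the transition state as at the reactant end of the path. In every 100 steps computed alike whose named atoms bear about as much charge, signs aside, at the transition state, acetonitrile in the conductor-like model lowers the barrier in 47, raises it in 18 and leaves it about the same in 35: this step belongs to the 47 with the lower barrier; in SMD acetonitrile lowers this step's barrier.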